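Two bonds carry this step, `O=[N+]([O-])c1c2[c:8]([Cl:6])cccc2[n+](cc1)[O-].[O-:4][c:9]1ccc(F)cc1>>c12c(c([N+](=O)[O-])cc[n+]2[O-])[c:8](ccc1)[O:4][c:9]1ccc(F)cc1.[Cl-:6]`: C8-O4 forms and C8-Cl6 breaks. In kind, the step is an attack of an anionic nucleophile at an aromatic carbon that bears a halogen.

Now I look at what surrounds them. The substrate is built from two fused six-membered rings. C8 lies in the ring made of carbons alone. It bears Cl6 and is bonded to a ring-fusion carbon. The other ring neighbour of that fusion carbon carries the nitro group. The second ring holds a nitrogen with a formal plus charge, and this nitrogen bears an oxygen with a formal minus charge. Each plus in the substrate is paired with a minus. The 4-fluorophenoxide carries the net minus charge, on O4. O4 sits on C9, and fluorine stands opposite C9 in that ring.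

Two questions come next. How close is O4 to C8 in the transition state? And how much has C8-Cl6 stretched there? I begin with the reactant, which has C8-Cl6 at 1.73 Å at the reactant end of the path. The saddle point shows lengths of 1.93 Å for C8-O4 and 1.77 Å for C8-Cl6 at the transition state.

Distances alone leave me short of a measure, and I want bond orders. GFN2-xTB yielded both the charges and the Wiberg bond orders. For the two drawn bonds I note a bond order of 0.37 for C8-O4 at the saddle point beside a bond order of 0.94 for C8-Cl6. I check C9-O4 too. The same structure has a bond order of 1.24 for C9-O4.

Which partner gives electrons? The 4-fluorophenoxide has given up charge at the saddle point, and the substrate has taken up charge at the saddle point.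

In the drawn product, O4 bridges C8 and C9, and Cl6 stands alone as an anion. That structure has C8-O4 measuring 1.38 Å at the product end of the path.

How high is the step, and where does it finish? Both energies and geometries are those of a neural network potential named OrbMol v2. For the energies, the zero is the complex of the two partners, with gas-phase free energy (1 atm, 298 K, low modes treated after Grimme), except where stated. The calculation puts a 14.3 kcal/mol barrier on this step. I write that down. The balance of the step comes out as a reaction energy of -16.6 kcal/mol, between the minima at either end, with the products still together as one complex. The barrier rests on one starting conformer. The potential was trained to match ωB97M-V with def2-TZVPD. A fit to DFT on like steps lowered the energy of the saddle point by three tenths of a kcal/mol.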